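`CN(C)C(=O)[C:2]1=[CH:3][C@@H:1]2[C:5](=O)[O:7][C@H:10]1[C:8](C(F)(F)F)=[CH:6]2`

A dimethylamide group on C2 and a trifluoromethyl group on C8 flank the bridgehead C10 in the reaction as drawn, `CN(C)C(=O)[C:2]1=[CH:3][C@@H:1]2[C:5](=O)[O:7][C@H:10]1[C:8](C(F)(F)F)=[CH:6]2>>O=[C:5]=[O:7].CN(C)C(=O)[c:2]1[cH:10][c:8](C(F)(F)F)[cH:6][cH:1][cH:3]1`. The step drawn here, read from left to right, is a retro-Diels-Alder loss of carbon dioxide from the bicyclic adduct of a 2-pyrone and an alkyne. The reactant has two bridgeheads, C1 and C10, each bearing one hydrogen and joined by three bridges of two atoms each. One bridge is the alkene C3-C2, with a hydrogen on C3 and the amide on C2; C3 is bonded to C1 and C2 to C10. Another bridge is the alkene C6-C8, with a hydrogen on C6 and the trifluoromethyl group on C8; C6 is bonded to C1 and C8 to C10. The remaining bridge is the lactone: its carbonyl carbon C5 is bonded to C1, and its ring oxygen O7 is bonded to C10. Any two bridges close a six-membered ring with the bridgeheads. Two bonds break, C1-C5 and C10-O7, and they free the whole lactone bridge as carbon dioxide, in which O7-C5 rises to a double bond. The alkene bonds C3-C2 and C6-C8 give up their drawn double bonds to the new ring, while C1-C3, C1-C6, C8-C10 and C10-C2 gain double-bond character. The new ring of the other product is a benzene ring, and C1 and C10 now bear one hydrogen each as its ring carbons. Measured from the reactant at its lowest located minimum, the two barriers share one level, B3LYP-D3(BJ)/def2-SVP in the gas phase, which also gave geometries and harmonic frequencies; in this class one molecule passes through the saddle point. To the electronic barrier is added the change in zero-point energy, the energy that a molecule's vibrations keep even at absolute zero. A correction of -1.8 kcal/mol leads from this step's barrier of 15.2 kcal/mol in electronic energy to 13.4 kcal/mol with zero-point energy. -1.7 kcal/mol is the median correction over 356 of the class's steps, and -1.9 kcal/mol to -1.5 kcal/mol holds four in five of them; the step told here lies inside that range. On a further step of the class take 1.7 kcal/mol off the electronic barrier and keep a margin of 0.2 kcal/mol: that held in at least four of five counted steps. What the median correction gives here, 13.5 kcal/mol, misses the computed 13.4 kcal/mol by 0.1 kcal/mol: inside the margin.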